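Notes to self on this step. The forecaster could see the structures, the bonds that change, the level, the medium and what was asked. It saw no number of the calculation.

The reaction as drawn: `C[C:2]1(C)[CH:1]=[CH:4][CH:8]=[C:9](c2ncco2)[S:3]1>>C[C:2](C)=[CH:1]/[CH:4]=[CH:8]\[C:9](c1ncco1)=[S:3]`.

The step drawn here, read from left to right, is a six-electron ring opening of a 2H-thiopyran, in which the bond from sulfur to the saturated ring carbon breaks, to an open-chain thiocarbonyl compound with a cis middle double bond.

Reading the drawing atom by atom: S3, C2, C1, C4, C8 and C9 make up a six-membered ring. C2 carries two methyl groups, and C9 carries the oxazole ring. S3-C2 breaks. C2-C1 rises to a double bond, and C4-C8 rises to a double bond. S3-C9 rises to a double bond as well. C1-C4 drops to a single bond, and C8-C9 drops to a single bond.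

Now the forecaster's line of thought. The forecaster argued that a tertiary carbon-sulfur bond should be weaker and longer than a normal one. The forecaster judged a thiocarbonyl compound a poor partner next to a cyclic thioether, so it expected the open form to lie above the closed form. Because the step would be uphill, the transition state should resemble the open product more than the ring. The forecaster pictured the carbon-sulfur distance well past the normal single-bond range at that point. The forecaster expected the sulfur bond to give less driving force, and it reasoned that the allowed six-electron reorganization and the tertiary carbon should keep the barrier accessible. The forecaster guessed a definite barrier, a definite S3-C2 distance and a late transition state.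

Over to the calculation. The path has a single stage. The saddle point on it has a single imaginary frequency of 272i cm-1.

How far has the one bond drawn as breaking stretched? The calculation starts from S3-C2 at 1.86 Å at the reactant end of the path and arrives at S3-C2 at 2.63 Å at the transition state. The forecast of 2.45 Å for S3-C2 turned out 0.18 Å too short.

Energies next. For these: the setting, unless another is named: electronic energy, ωB97M-V/def2-TZVP//B3LYP-D3(BJ)/def2-SVP, the gas phase, with a barrier measured from the minimum at the reactant end of the path. The two ends of the path come first, and the calculation has a 23.5 kcal/mol reaction energy in electronic energy between the minima at the two ends of the path at ωB97M-V/def2-TZVP//B3LYP-D3(BJ)/def2-SVP in the gas phase for them.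

Does the medium change the climb? At B3LYP-D3(BJ)/def2-SVP, in electronic energy, the SMD (solvation model based on density) continuum model of acetonitrile in place of the gas phase moves the barrier, counted from the reactant at its lowest located minimum, by 0.2 kcal/mol: the two values count as about the same. With the second solvent, at B3LYP-D3(BJ)/def2-SVP, in electronic energy, the SMD (solvation model based on density) continuum model of toluene in place of the gas phase moves the barrier, counted from the reactant at its lowest located minimum, by 0.3 kcal/mol: the two values count as about the same.

How high is the climb itself? With the saddle point and the minima on both sides kept as optimised at B3LYP-D3(BJ)/def2-SVP, the barrier in electronic energy above the minimum at the reactant end of the path in the gas phase comes to 23.7 kcal/mol at B3LYP-D3(BJ)/def2-SVP, 24.2 kcal/mol at B3LYP-D3(BJ)/def2-TZVP, 29.6 kcal/mol at ωB97X-D/def2-SVP, 30.6 kcal/mol at ωB97X-D/def2-TZVP and 31.9 kcal/mol at ωB97M-V/def2-TZVP. The blind forecast of 28.0 kcal/mol for the barrier in electronic energy above the minimum at the reactant end of the path at ωB97M-V/def2-TZVP//B3LYP-D3(BJ)/def2-SVP in the gas phase turned out 3.9 kcal/mol too low.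

That leaves the electronic picture of the saddle point. By bond order is meant the Wiberg bond order in the IAO basis, by charge the IAO charge, at B3LYP-D3(BJ)/def2-SVP. Charges come next, with S3 with a charge of 0.16 e at the reactant end of the path and C2 with a charge of -0.01 e. Beside them stand S3 with a charge of -0.09 e at the transition state and C2 with a charge of 0.13 e.

How far has the step come at the saddle point? The bond drawn as breaking appears as S3-C2 with a bond order of 0.28, and S3-C2 stands at 73% of its change in bond order. Around the chain, the calculation has S3-C9 with a bond order of 1.44, C2-C1 with a bond order of 1.45 and C4-C8 with a bond order of 1.46. The remaining two are C1-C4 with a bond order of 1.37 and C8-C9 with a bond order of 1.32. On the look of the saddle point, the blind forecast that the transition state would be late holds: this is a late transition state.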